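`C[C:1](C)=[S+:8][O-:4].C[C:9]#[C:5]C(F)F`

What has to be made at C1-C9 and O4-C5 in `C[C:1](C)=[S+:8][O-:4].C[C:9]#[C:5]C(F)F>>C[C:1]1(C)[S:8][O:4][C:5](C(F)F)=[C:9]1C`, and what has to be broken?

The step drawn here, read from left to right, is a 1,3-dipolar cycloaddition of a sulfine (a thiocarbonyl oxide) to an alkyne.

Which bonds are new? Two bonds form: C1-C9 joins the carbon of the sulfine to one alkyne carbon, and O4-C5 joins the sulfine oxygen to the other. None is drawn as broken.

What sits at the reacting atoms? In the sulfine `C[C:1](C)=[S+:8][O-:4]`, C1 carries two methyl groups and a double bond to S8. S8 holds the formal positive charge and O4 the formal negative charge. In the alkyne `C[C:9]#[C:5]C(F)F`, C9 carries a methyl group, C5 carries a difluoromethyl group, and a triple bond joins the two carbons.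

Which drawn bonds are left with a reduced order? C1-S8 drops to a single bond, and C9-C5 is a double bond in the product.

What is new in the product? `C[C:9]1=[C:5](C(F)F)[O:4][S:8][C:1]1(C)C` has a five-membered ring of C1, S8, O4, C5 and C9, and it has no formal charges. C1 is now a saturated ring carbon bearing its two methyl groups.

Geometries from B3LYP-D3(BJ)/def2-SVP; on them electronic energies in the gas phase, barriers from the complex of the two partners.

-2.9 kcal/mol: by so much this step's barrier moves from B3LYP/def2-SVP, 26.7 kcal/mol, to B3LYP-D3(BJ)/def2-SVP, 23.8 kcal/mol.

Among the 50 steps of its class computed alike the median move is -2.9 kcal/mol; between -4.0 kcal/mol and -1.4 kcal/mol lie eight of ten: this step lies inside that span.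

In eight of ten or more of these steps the class's median, added to the barrier at B3LYP/def2-SVP, gave the barrier at B3LYP-D3(BJ)/def2-SVP to within 1.5 kcal/mol: on a next step of the class computed alike allow for that much.

If nothing is added, this step's barrier at B3LYP/def2-SVP is 2.9 kcal/mol off the one at B3LYP-D3(BJ)/def2-SVP; the class's median added gives a sum of 23.8 kcal/mol, 0.0 kcal/mol away: within the allowance.

The 50 steps counted include this step.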